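Two new bonds have to be made in `N#CC[N:6]=[N+:1]=[N-:2].Fc1cccc([C:7]#[CH:4])c1>>N#CC[n:6]1[n:1][n:2][c:7](-c2cccc(F)c2)[cH:4]1`: N6-C4 and N2-C7. N6 is the azide nitrogen that carries the cyanomethyl chain, and N2 is the terminal nitrogen of the azide. C4 is the alkyne carbon that bears hydrogen, and C7 is the alkyne carbon that bears the fluorinated benzene ring. No bond has to be broken outright: N1-N2 and C4-C7 both stay, as links inside the new ring. Read round the product, the atoms run N6, N1, N2, C7, C4 and back to N6, so the ring has five members. As drawn, from left to right, this step is a 1,3-dipolar cycloaddition of an azide to an alkyne.

Where was the geometry found? The saddle point and the minima on both sides were optimised at B3LYP-D3(BJ)/def2-SVP. Every other level named below is a single point on those optimised structures. Two questions stay open: how high does the saddle point stand above the separate azide and alkyne, and how far does that figure differ from level to level?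

Start with the level of the geometry. For all that comes, unless the sentence names something else, read every energy as electronic energy at B3LYP-D3(BJ)/def2-SVP in the gas phase and every barrier as measured from the separated molecules. The calculation places the saddle point at a 14.5 kcal/mol barrier above the separated molecules, in electronic energy at B3LYP-D3(BJ)/def2-SVP in the gas phase. What separates the two ends of the step? The step comes out with a reaction energy of -74.9 kcal/mol between the separate, relaxed molecules of the two sides, in electronic energy at B3LYP-D3(BJ)/def2-SVP in the gas phase.

Next in line is PBE0-D3(BJ)/def2-SVP. What does it make of this saddle point? A single point on the optimised structure yields a 14.5 kcal/mol barrier above the separated molecules, in electronic energy at PBE0-D3(BJ)/def2-SVP//B3LYP-D3(BJ)/def2-SVP in the gas phase. From end to end of the step, the single points on the minima give a reaction energy of -84.4 kcal/mol between the separate, relaxed molecules of the two sides, in electronic energy at PBE0-D3(BJ)/def2-SVP//B3LYP-D3(BJ)/def2-SVP in the gas phase. From B3LYP-D3(BJ)/def2-SVP to PBE0-D3(BJ)/def2-SVP//B3LYP-D3(BJ)/def2-SVP the barrier, counted from the separated molecules, moves by 0.0 kcal/mol: the two values count as about the same; both barriers are in electronic energy in the gas phase.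

One level remains, ωB97X-D/def2-SVP. How high does the saddle point stand here? The single point on the optimised structure comes to an 18.5 kcal/mol barrier above the separated molecules, in electronic energy at ωB97X-D/def2-SVP//B3LYP-D3(BJ)/def2-SVP in the gas phase. Over the whole step, the single points on the minima yield a reaction energy of -81.7 kcal/mol between the separate, relaxed molecules of the two sides, in electronic energy at ωB97X-D/def2-SVP//B3LYP-D3(BJ)/def2-SVP in the gas phase. And how large is the shift in the barrier? From B3LYP-D3(BJ)/def2-SVP to ωB97X-D/def2-SVP//B3LYP-D3(BJ)/def2-SVP the barrier, counted from the separated molecules, rises by 4.0 kcal/mol; both barriers are in electronic energy in the gas phase. Outside that comparison, ωB97M-V/def2-TZVP, which benchmarks usually find more accurate, gives this step a barrier of 20.1 kcal/mol and a reaction energy of -74.3 kcal/mol on the same geometries.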